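What can be read off the drawing before any number is asked for? The reactant `C/[CH:5]=[C:7](\C)[N:9]=[C:6]=[CH:8]O` is an open chain. C5 is an alkene carbon that carries a methyl group and one hydrogen. Its neighbour C7 carries a second methyl group and is joined to N9. N9 is joined to C6, and C6 to C8, which bears the hydroxyl group and one hydrogen. The product `C[CH:5]1[CH:8](O)[C-:6]=[N+:9]=[C:7]1C` holds the same atoms in a five-membered ring, drawn with a positive formal charge on N9 and a negative one on C6.

Which bonds have to change? C8-C5 forms, and as drawn this is the only new bond; none breaks. C8-C6 drops to a single bond, C7-C5 drops to a single bond, and C7-N9 rises to a double bond. The reacting atoms form a ring of five atoms at the transition state.

What would one expect from this alone? The forecaster reasoned that the charged unit around N9 would be forced into a ring angle it does not want. It reasoned further that the product should therefore stand high above the reactant. The forecaster concluded that the transition state would be late, with the rehybridisation already done to a great extent. The forecaster pictured one bond formation with a continuous shift of the pi bonds and no intermediate, so it expected one stage. The forecaster thought that the substituents would not help, and it expected a large barrier.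

Now the conventions have to be fixed. On energies: unless something else is named, an energy here is an electronic energy at B3LYP-D3(BJ)/def2-SVP in the gas phase, and a barrier is counted from the minimum at the reactant end of the path. On the bond measures: charges are IAO charges and bond orders are Wiberg bond orders in the IAO basis.

Where do C8 and C5 stand at the reactant end of the stretch? In the calculation, at 6% of the stretch of the path in which the bonds change the electronic energy at B3LYP-D3(BJ)/def2-SVP in the gas phase is 36.3 kcal/mol above the minimum at the reactant end of the path, with C8-C5 at 2.54 Å (bond order 0.07).

The next thing to look at is the top of the path. How high is it? The saddle point stands for a 45.2 kcal/mol barrier in electronic energy above the minimum at the reactant end of the path at B3LYP-D3(BJ)/def2-SVP in the gas phase. Does a second functional on the same geometry give another height? It returns a 45.3 kcal/mol barrier in electronic energy above the minimum at the reactant end of the path at ωB97M-V/def2-TZVP//B3LYP-D3(BJ)/def2-SVP in the gas phase. On the height, the blind forecast of 38.0 kcal/mol for the barrier in electronic energy above the minimum at the reactant end of the path at B3LYP-D3(BJ)/def2-SVP in the gas phase lies 7.2 kcal/mol under the calculated value.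

Where along the bond changes does that top lie? The transition state comes at 50% of the stretch of the path in which the bonds change. The blind forecast that the transition state would be late does not hold: judged by how far the bond changes have come, the transition state is central.

What remains to be known is the far end: the distance between C8 and C5 there, and the energy. The computed path has it that at 99% of the stretch of the path in which the bonds change the electronic energy at B3LYP-D3(BJ)/def2-SVP in the gas phase is 37.8 kcal/mol above the minimum at the reactant end of the path, with C8-C5 at 1.65 Å (bond order 0.85).

Is there any halt on the way? As to the shape of the path, the blind forecast that the path would run in one stage holds: the path runs in one stage.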